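`C=C[C:4](C(=O)OC)=[N+:3]=[N-:9].C[C:8]#[C:7]Br>>C=C[C@@:4]1(C(=O)OC)[N:3]=[N:9][C:7](Br)=[C:8]1C`

`COC(=O)[C:4](C#N)=[N+:3]=[N-:9].C[C:8]#[C:7]Br>>COC(=O)[C@:4]1(C#N)[N:3]=[N:9][C:7](Br)=[C:8]1C`

As drawn, from left to right, either reaction is a 1,3-dipolar cycloaddition of a diazo compound to an alkyne.

Both the vinyl member and the cyano member start from one alkyne, a bromoalkyne with a methyl group on C8 and the bromine on C7. Both also start from a diazo ester: C4 carries a methyl ester group and is joined to N3, and N3 to the end nitrogen N9, with a formal plus charge on N3 and a formal minus charge on N9. Two new bonds form, C4-C8 and N9-C7, the same two in both reactions. No bond breaks outright: C4-N3 drops to a single bond and C8-C7 drops to a double bond. The one group that differs is the second substituent on C4: a vinyl group in the vinyl member, a cyano group in the cyano member. It stands directly on C4, an atom that takes up a new bond. Each product is a ring of five atoms, C4, N3, N9, C7 and C8, with a nitrogen-nitrogen double bond between N3 and N9 and a carbon-carbon double bond between C7 and C8. C7 keeps the bromine, C8 the methyl group, and C4 is now a saturated ring carbon holding the ester group and the vinyl or cyano group.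

The geometries come from the gas phase for both media; the zero of both barriers is the separated molecules; every barrier below is an electronic energy at B3LYP-D3(BJ)/def2-SVP; gaps of 1.0 kcal/mol or less are left uncalled.

In the gas phase, the vinyl member has a barrier of 16.1 kcal/mol and the cyano member one of 16.6 kcal/mol: the two lie 0.5 kcal/mol apart, too close to call.

The vinyl member's barrier stands at 17.6 kcal/mol and the cyano member's at 19.4 kcal/mol in a conductor-like polarizable continuum model of acetonitrile; the gap is 1.8 kcal/mol, and the lower barrier is the vinyl member's.

Between the gas phase and the conductor-like model of acetonitrile the two barriers move by +1.5 kcal/mol (the vinyl member) and +2.8 kcal/mol (the cyano member); the cyano member's barrier less the vinyl member's makes a gap of +0.5 kcal/mol before the change and of +1.8 kcal/mol after, a move of 1.3 kcal/mol.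

Across 326 counted pairs of 312 reactions in this class, the median size of a barrier's move is 1.5 kcal/mol, that of a gap's move 0.6 kcal/mol; 1.4 kcal/mol or less holds for eight of ten gaps; among the 225 pairs with a called gap in the gas phase the order is the same in the conductor-like model of acetonitrile for 203, the other way round for 1 and too close to call for 21; this pair is among those counted.

When a further pair of the class is taken up, the estimate of the gap in the conductor-like model of acetonitrile is the gap in the gas phase, to within 1.4 kcal/mol in eight cases of ten; against a gap's 0.6 kcal/mol, a barrier's own median move is 1.5 kcal/mol: twice as much or more; the 1.4 kcal/mol comes from the spread of the gaps' moves and holds nothing of the error of the continuum model.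

For this pair the gap's move is 1.3 kcal/mol: within the 1.4 kcal/mol of eight in ten; too close to call in the gas phase, the pair's order is called in the conductor-like model of acetonitrile: the vinyl member has the lower barrier.

How often such an estimate holds was counted on some computed cases of the class; for further cases it may hold less often.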